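`COC(=O)C[C:7]1=[CH:1][C@H:3](C)[O:4][C:9](=O)[CH2:6]1`

C6-C9 and C3-O4 are the two bonds that have to break in `COC(=O)C[C:7]1=[CH:1][C@H:3](C)[O:4][C:9](=O)[CH2:6]1>>COC(=O)C[C:7](/[CH:1]=[CH:3]/C)=[CH2:6].O=[C:9]=[O:4]`. No bond forms between atoms that start out unbonded. C6-C7, C1-C3 and O4-C9 each rise to a double bond, and C7-C1 drops to a single bond. The step drawn here, read from left to right, is a retro-hetero-Diels-Alder loss of carbon dioxide from a 3,6-dihydro-2-pyranone to a diene.

The reactant `COC(=O)C[C:7]1=[CH:1][C@H:3](C)[O:4][C:9](=O)[CH2:6]1` holds a six-membered ring. Going round it, the atoms are C7, C1, C3, O4, C9 and C6. C7 and C1 share the double bond of the ring, and C7 also bears a side chain, a methylene group attached to a methyl ester. C3 carries a methyl group and a hydrogen, and it is a stereocentre. O4 links C3 to C9, the carbonyl carbon of the ring ester. C6 is a ring methylene joined to both C9 and C7.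

The departing fragment `O=[C:9]=[O:4]` is made up of C9, its carbonyl oxygen and O4. The remaining fragment is the diene `[CH2:6]=[C:7](/[CH:1]=[CH:3]/C)CC(=O)OC`, in which C6-C7 and C1-C3 are the two double bonds, joined through C7-C1. C6 has become a terminal methylene, C3 carries the methyl group at the end of the chain, and the stereocentre of the reactant is gone.

Two bonds of one ring break in this step, and that leaves several matters open. Where along the path does the transition state lie? Do C6-C9 and C3-O4 change together or one after the other? How high is the barrier, and how do the two ends of the path compare in energy?

What follows is electronic energy at B3LYP-D3(BJ)/def2-SVP in the gas phase wherever nothing else is named, with each barrier counted from the minimum at the reactant end of the path. By bond order is meant the Wiberg bond order in the IAO basis. This account stays with C6-C9 and C3-O4, the two bonds whose distances and bond orders are followed along the path.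

The ring atoms to watch are C6, C9, C3 and O4. 4% into the stretch of the path in which the bonds change, the electronic energy at B3LYP-D3(BJ)/def2-SVP in the gas phase stands at 12.3 kcal/mol above the minimum at the reactant end of the path; C6-C9 is 1.53 Å long (bond order 0.94), C3-O4 is 1.62 Å long (0.81).

The next place to look at is the saddle point, with the same two ring bonds in view. 53% into that stretch the energy stands at 32.0 kcal/mol; C6-C9 is 1.73 Å long (bond order 0.66), C3-O4 is 2.26 Å long (0.23). The transition state comes at 53% of the stretch of the path in which the bonds change, and judged by how far the bond changes have come, the transition state is central. The climb comes out as a 32.0 kcal/mol barrier in electronic energy above the minimum at the reactant end of the path at B3LYP-D3(BJ)/def2-SVP in the gas phase. Beside it stands a 38.7 kcal/mol barrier in electronic energy above the minimum at the reactant end of the path at ωB97M-V/def2-TZVP//B3LYP-D3(BJ)/def2-SVP in the gas phase.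

The question of sequence can now be taken up, one bond set against the other. At the saddle point, C3-O4 is further along than C6-C9 at the transition state. Across the stretch as a whole, along the path C6-C9 lags behind C3-O4. C3-O4 is half changed at 37% of the stretch of the path in which the bonds change, and C6-C9 is half changed at 64% of that stretch.

Past the saddle point, the same two ring bonds are examined once more. 99% into the stretch of the path in which the bonds change, the electronic energy at B3LYP-D3(BJ)/def2-SVP in the gas phase stands at 15.5 kcal/mol above the minimum at the reactant end of the path; C6-C9 is 2.39 Å long (bond order 0.09), C3-O4 is 2.53 Å long (0.02). At 99% of that stretch the path is not yet at its end: the energy there lies 16.1 kcal/mol above the minimum at the product end of the path. The calculation gives a reaction energy of -0.6 kcal/mol in electronic energy between the minima at the two ends of the path at B3LYP-D3(BJ)/def2-SVP in the gas phase.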